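`CCC[CH2:3][OH:5].C1CC1[N:8]=[CH2:6]>>CCC[CH:3]=[O:5].C1CC1[NH:8][CH3:6]`

`CCC[CH2:3][OH:5].Fc1cc(F)cc([N:8]=[CH2:6])c1>>CCC[CH:3]=[O:5].Fc1cc(F)cc([NH:8][CH3:6])c1`

Read from left to right, both reactions drawn here are of one class: each is an uncatalysed transfer of two hydrogens from an alcohol to an imine.

The alcohol stays the same in both reactions: butanol, a straight chain of four carbons with oxygen O5 on the end carbon C3. The imine keeps its reacting part as well, a methylene carbon C6 double-bonded to nitrogen N8. The bond changes are also shared by both members. H3-C3 breaks and H3-C6 forms, so one hydrogen passes from carbon to carbon. O5-H5 breaks and H5-N8 forms, so the other hydrogen passes from oxygen to nitrogen. C3-O5 rises to a double bond, and C6-N8 drops to a single bond.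

The one group that differs is the group on N8. It sits directly on an atom that gains a bond, and one atom away from C6. In the cyclopropyl member that group is a three-membered carbon ring, joined through one ring carbon. In the 3,5-difluorophenyl member it is a benzene ring, joined the same way, with two fluorines meta to the point of attachment. Neither fluorine is on or next to a reacting atom.

On the product side, the alcohol has become butanal in both members, with C3 and O5 as its carbonyl. The imine has become a secondary amine: N8 carries the former H5, the unchanged group and a methyl group, which is C6 with the former H3 on it.

The level and the medium stay the same throughout: B3LYP-D3(BJ)/def2-SVP, in the gas phase; the geometries come from B3LYP-D3(BJ)/def2-SVP for both kinds of energy, the harmonic frequencies from the same level; which barrier is the lower is said only for gaps over 1.0 kcal/mol; the two barriers have the same kind of zero: the separated molecules; for the free energies every molecule counts as an ideal gas at 1 atm and 298.15 K; at the saddle point the two molecules move as one: of two molecules' translation and rotation only one molecule's is left, and the free energy counts that loss where the electronic energy does not.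

The barriers in electronic energy are 19.2 kcal/mol for the cyclopropyl member and 14.2 kcal/mol for the 3,5-difluorophenyl member: the two lie 5.0 kcal/mol apart, and the 3,5-difluorophenyl member has the lower barrier.

In free energy the barrier is 29.0 kcal/mol for the cyclopropyl member and 24.4 kcal/mol for the 3,5-difluorophenyl member, a gap of 4.6 kcal/mol with the 3,5-difluorophenyl member as the lower.

From electronic energy to free energy the cyclopropyl member's barrier moves by +9.8 kcal/mol and the 3,5-difluorophenyl member's by +10.2 kcal/mol; the gap between the two, counted as the 3,5-difluorophenyl member's barrier less the cyclopropyl member's, changes from -5.0 kcal/mol to -4.6 kcal/mol, by 0.4 kcal/mol.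

Taking the counted pairs of the class together, 192 pairs of 189 reactions, a barrier's move has a median size of 10.4 kcal/mol, a gap's move one of 0.4 kcal/mol, and eight of ten gaps move by no more than 1.0 kcal/mol; taken over the 103 pairs whose gap is called in electronic energy: the same order in free energy in 88, the other order in none, too close to call in 15; the class's count takes in this pair too.

As for a further pair of this class, the gap in free energy is estimated as the gap in electronic energy, plus or minus 1.0 kcal/mol in eight cases of ten; a single barrier is another matter: its median move, 10.4 kcal/mol, is at least twice the gap's, 0.4 kcal/mol; these numbers leave aside how near the harmonic treatment comes to the truth.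

The gap of this pair moves by 0.4 kcal/mol, which lies within the 1.0 kcal/mol that covers eight cases of ten; the pair's order holds: the 3,5-difluorophenyl member has the lower barrier in electronic energy and in free energy.

How often such an estimate holds was counted on some computed cases of the class; for further cases it may hold less often.

Outside that comparison, on the same geometries, the more reliable ωB97M-V/def2-TZVP gives electronic barriers of 29.6 kcal/mol for the cyclopropyl member and 25.2 kcal/mol for the 3,5-difluorophenyl member.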